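`C[C:4]#[N+:7][S-:9].C[C:6](C)=[CH:5]C1CC1>>C[C:4]1=[N:7][S:9][C@@H:5](C2CC2)[C:6]1(C)C`

`C[C:4]#[N+:7][S-:9].C[C:6](C)=[CH:5]CC#N>>C[C:4]1=[N:7][S:9][C@H:5](CC#N)[C:6]1(C)C`

The two reactions drawn here belong to one class: read from left to right, each is a 1,3-dipolar cycloaddition of a nitrile sulfide to an alkene.

Same in both: the nitrile sulfide, with a methyl on C4, C4 triple-bonded to N7, a positive formal charge on N7 and a negative one on S9. Also the same: the alkene carbon C6, which carries two methyls and is double-bonded to C5. C5 carries one hydrogen and the group that varies. Two bonds form, in both reactions alike: C4-C6 and S9-C5. No bond breaks as drawn. C6-C5 drops to a single bond, and C4-N7, triple on the left, is drawn double on the right. The one change is the group on C5, an atom that gains a bond. The cyclopropyl member has a three-membered carbon ring attached there directly through one ring carbon. The cyanomethyl member has a methylene there, and that methylene carries a cyano group. Each product contains a five-membered ring of three carbons, one nitrogen and one sulfur. In both products, C4 keeps its methyl, C6 keeps its two methyls, and C5 is a stereocentre holding the varied group, its hydrogen and S9.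

Electronic energy and the gas phase apply to every barrier here; both members' barriers are counted from the separated molecules; two barriers that lie 1.0 kcal/mol or less apart count as too close to call; one set of geometries, from B3LYP-D3(BJ)/def2-SVP, serves both levels.

At B3LYP-D3(BJ)/def2-SVP the barrier is 8.8 kcal/mol for the cyclopropyl member and 7.2 kcal/mol for the cyanomethyl member: the cyanomethyl member has the lower barrier, by 1.6 kcal/mol.

The cyclopropyl member's barrier stands at 13.9 kcal/mol and the cyanomethyl member's at 12.2 kcal/mol at ωB97M-V/def2-TZVP: the cyanomethyl member has the lower barrier, by 1.7 kcal/mol.

The barriers move by +5.1 kcal/mol for the cyclopropyl member and by +5.0 kcal/mol for the cyanomethyl member between B3LYP-D3(BJ)/def2-SVP and ωB97M-V/def2-TZVP: the gap (the cyanomethyl member's barrier less the cyclopropyl member's) goes from -1.6 kcal/mol to -1.7 kcal/mol and so moves by 0.1 kcal/mol.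

Across 523 counted pairs of 366 reactions in this class, a single barrier moves by a median of 5.1 kcal/mol, the gap of a pair by a median of 0.4 kcal/mol, signs left aside; eight of ten gaps stay within 0.8 kcal/mol; among the 284 pairs with a called gap at B3LYP-D3(BJ)/def2-SVP the order is the same at ωB97M-V/def2-TZVP for 243, the other way round for none and too close to call for 41; the count takes in this pair too.

When a further pair of the class is taken up, take the gap at B3LYP-D3(BJ)/def2-SVP as the estimate of the gap at ωB97M-V/def2-TZVP, usually to within 0.8 kcal/mol; the barriers themselves move at least twice as far: 5.1 kcal/mol in the median against 0.4 kcal/mol; none of these numbers says how accurate either level is.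

This pair's own move of the gap, 0.1 kcal/mol, lies within the 0.8 kcal/mol that covers eight cases of ten; and the order stands: the lower barrier is the cyanomethyl member's at B3LYP-D3(BJ)/def2-SVP and at ωB97M-V/def2-TZVP.

How often such an estimate holds was counted on some computed cases of the class; for further cases it may hold less often.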